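Which atoms make up the ring in which the bonds change? The drawn reaction names them: `Br[C:3]([CH:9]=[CH2:7])=[CH2:2].O=[N+]([O-])c1ccc(C[CH:5]=[O:4])cc1>>O=[N+]([O-])c1ccc(C[C@@H:5]2[CH2:2][C:3](Br)=[CH:9][CH2:7][O:4]2)cc1`. Two bonds form, C2-C5 and C7-O4. The new bond C2-C5 joins a methylene end of the diene to the aldehyde carbon, and the new bond C7-O4 joins the other methylene end to the aldehyde oxygen. At the saddle point, then, the reacting atoms C2, C3, C9, C7, O4 and C5 form a ring of six atoms, and the shape is endo. What has to change inside that ring besides the new bonds? C5-O4 drops to a single bond, C2-C3 drops to a single bond, C9-C7 drops to a single bond, and C3-C9 rises to a double bond. Bromine stays on C3, and the nitro-substituted benzene ring stays linked to C5 through a methylene group. As drawn, from left to right, this step is a hetero-Diels-Alder reaction of a diene with a heterodienophile.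

Where does the geometry come from? The saddle point and the minima on both sides were optimised at B3LYP-D3(BJ)/def2-SVP, and every other level below is a single point on those geometries. Two questions stay open. How high is the barrier at each level? And by how much does each level differ from the geometry's own?

Unless something else is named, an energy here is an electronic energy at B3LYP-D3(BJ)/def2-SVP in the gas phase and a barrier is counted from the separated molecules. The calculation gives a 16.8 kcal/mol barrier in electronic energy above the separated molecules at B3LYP-D3(BJ)/def2-SVP in the gas phase. What does a change of basis set give? On those geometries the answer is a 16.1 kcal/mol barrier in electronic energy above the separated molecules at B3LYP-D3(BJ)/6-31G(d)//B3LYP-D3(BJ)/def2-SVP in the gas phase. And a change of density functional, with the original basis set kept? Here the saddle point stands at a 15.2 kcal/mol barrier in electronic energy above the separated molecules at PBE0-D3(BJ)/def2-SVP//B3LYP-D3(BJ)/def2-SVP in the gas phase. What if the basis set of that level is changed in turn? The computed value is an 18.7 kcal/mol barrier in electronic energy above the separated molecules at PBE0-D3(BJ)/def2-TZVP//B3LYP-D3(BJ)/def2-SVP in the gas phase. One further level remains, and it brings a 24.0 kcal/mol barrier in electronic energy above the separated molecules at ωB97M-V/def2-TZVP//B3LYP-D3(BJ)/def2-SVP in the gas phase.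

A barrier leaves the two ends of the step unexamined. How does the product stand against the separated reactants? The calculation arrives at a -28.9 kcal/mol reaction energy in electronic energy between the separate, relaxed molecules of the two sides at B3LYP-D3(BJ)/def2-SVP in the gas phase. On those geometries, the next value is a -29.7 kcal/mol reaction energy in electronic energy between the separate, relaxed molecules of the two sides at B3LYP-D3(BJ)/6-31G(d)//B3LYP-D3(BJ)/def2-SVP in the gas phase. The next one comes to a -37.5 kcal/mol reaction energy in electronic energy between the separate, relaxed molecules of the two sides at PBE0-D3(BJ)/def2-SVP//B3LYP-D3(BJ)/def2-SVP in the gas phase. Then stands a -32.6 kcal/mol reaction energy in electronic energy between the separate, relaxed molecules of the two sides at PBE0-D3(BJ)/def2-TZVP//B3LYP-D3(BJ)/def2-SVP in the gas phase. On the same geometries there remains a -29.1 kcal/mol reaction energy in electronic energy between the separate, relaxed molecules of the two sides at ωB97M-V/def2-TZVP//B3LYP-D3(BJ)/def2-SVP in the gas phase.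

Now the second question, level by level, in the same order. What does the change of basis set amount to? Going from B3LYP-D3(BJ)/def2-SVP to B3LYP-D3(BJ)/6-31G(d)//B3LYP-D3(BJ)/def2-SVP, in electronic energy in the gas phase, moves the barrier, counted from the separated molecules, by 0.7 kcal/mol: the two values count as about the same. And the change of density functional? Going from B3LYP-D3(BJ)/def2-SVP to PBE0-D3(BJ)/def2-SVP//B3LYP-D3(BJ)/def2-SVP, in electronic energy in the gas phase, lowers the barrier, counted from the separated molecules, by 1.6 kcal/mol. What does the further change of basis set amount to? Going from B3LYP-D3(BJ)/def2-SVP to PBE0-D3(BJ)/def2-TZVP//B3LYP-D3(BJ)/def2-SVP, in electronic energy in the gas phase, raises the barrier, counted from the separated molecules, by 1.9 kcal/mol. One comparison is still open: going from B3LYP-D3(BJ)/def2-SVP to ωB97M-V/def2-TZVP//B3LYP-D3(BJ)/def2-SVP, in electronic energy in the gas phase, raises the barrier, counted from the separated molecules, by 7.2 kcal/mol.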